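Look at what sits on the labelled atoms in this reaction: `COC(=O)c1cc[c:2]([O:1]/[C:5](C)=[N:7]/C)cc1>>COC(=O)c1cc[c:2]([N:7](C)[C:5](C)=[O:1])cc1`. As drawn, from left to right, this step is a Chapman rearrangement.

Start on the left, with `C/[N:7]=[C:5](\C)[O:1][c:2]1ccc(C(=O)OC)cc1`. What is this molecule? It is an aryl imidate. C2 is a carbon of a benzene ring, and the ring carbon opposite C2 carries a methyl ester group. O1 stands on C2 and links the ring to C5. What does C5 carry? It has three partners: O1 by a single bond, a methyl group, and N7 by a double bond. N7 has one further partner, a methyl group of its own.

Now the right side, `COC(=O)c1cc[c:2]([N:7](C)[C:5](C)=[O:1])cc1`. What has the molecule become? It is an amide and an isomer of the imidate. N7 carries three carbons: C2 of the ring, C5 and its methyl group. C5 carries N7, a methyl group of its own and O1, which now has C5 as its one partner.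

Which bonds are new, and which are gone? Two bonds at C2 are involved, and C2 passes from O1 to N7: C2-N7 forms and C2-O1 breaks. What happens between the three atoms of the chain? O1-C5 rises to a double bond, and C5-N7 drops to a single bond. You can see, then, that O1 and N7 have traded places at the ring carbon, with C5 between them on both sides of the arrow.

The energies are electronic, in the gas phase; by reaction energy is meant the difference between the reactant and the product, each at its lowest located minimum; the geometries come from B3LYP-D3(BJ)/def2-SVP and stay the same at both levels. This step's reaction energy is -20.4 kcal/mol at B3LYP-D3(BJ)/def2-SVP and -19.2 kcal/mol at ωB97M-V/def2-TZVP; the shift is +1.2 kcal/mol. Among the 151 steps counted for this class, the same change of level shifts the reaction energy by +1.2 kcal/mol in the median, by 0.0 kcal/mol to +2.1 kcal/mol in eight of ten; among those counted, this step lies inside that span. On a further step of the class, add 1.2 kcal/mol to the value at B3LYP-D3(BJ)/def2-SVP, and the result estimates its reaction energy at ωB97M-V/def2-TZVP; the margin is 1.2 kcal/mol, as far as that span reaches from the median; what the margin covers is the shift's spread among the counted steps, not the error of either level. On this step -20.4 kcal/mol plus 1.2 kcal/mol gives -19.2 kcal/mol, which is the value computed at ωB97M-V/def2-TZVP to the tenth.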